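In `O=[S@:4](c1ncco1)[O:9][CH2:1][C:6]#[CH:8]>>O=[S@@:4](c1ncco1)([CH:8]=[C:6]=[CH2:1])=[O:9]`, the bond C8-S4 has to form and the bond C1-O9 has to break. As drawn, from left to right, this step is a [2,3] rearrangement of a propargyl sulfinate to an allenyl sulfone.

What sits on the reacting atoms? S4 carries a doubly bonded oxygen, O9 and an oxazole ring, joined through the ring carbon between its nitrogen and its oxygen. O9 is bonded to the methylene carbon C1, C1 to C6, and C6 by a triple bond to the terminal carbon C8, which bears one hydrogen. The oxazole ring stays unchanged in the drawing. The product shows C6-C1 as a double bond, O9-S4 as a double bond, and C8-C6 as a double bond where the reactant has a triple one.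

How far apart are the atoms of the two bonds at the transition state? There S4, O9, C1, C6 and C8 form a ring of five atoms, and the optimised structure has lengths of 1.92 Å for C8-S4 and 1.59 Å for C1-O9 at the transition state. The carbon-oxygen bond starts from C1-O9 at 1.43 Å at the reactant end of the path, and the new bond ends at C8-S4 at 1.79 Å at the product end of the path.

Do both bonds take part in the motion across the saddle point? The structure has a single imaginary frequency of 174i cm-1. In that motion, C8-S4 makes up 66% of the stretching of the two forming and breaking bonds in the imaginary mode, and C1-O9 makes up 34% of the stretching of the two forming and breaking bonds in the imaginary mode.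

Which of the two has come further, and where on the way from reactant to product does this structure lie? The charges are IAO charges and the bond orders are of Wiberg's kind, in the IAO basis, at B3LYP-D3(BJ)/def2-SVP. C8-S4 has made 82% of its change in bond order at the transition state, while C1-O9 has made 24% of its change in bond order. C8-S4 is further along than C1-O9 at the transition state. The two forming and breaking bonds have made 53% of their change in bond order on average at the transition state, and the transition state is central. The three-carbon chain at this point has a C6-C1 bond order of 1.20 at the transition state and a C8-C6 bond order of 2.06.

What happens to the charge on the two atoms of the new bond? S4 has a charge of 1.27 e on S4 at the reactant end of the path and a charge of 1.69 e on S4 at the transition state. C8 has a charge of -0.20 e on C8 at the reactant end of the path and a charge of -0.36 e on C8 at the transition state.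

How high is the climb, and where does the step end? The setting, unless another is named: free energy (low modes after Grimme, 1 M), ωB97M-V/def2-TZVP//B3LYP-D3(BJ)/def2-SVP, the gas phase; a barrier is measured from the minimum at the reactant end of the path. The climb comes out as a barrier of 30.8 kcal/mol in free energy (low modes after Grimme, 1 M) above the minimum at the reactant end of the path at ωB97M-V/def2-TZVP//B3LYP-D3(BJ)/def2-SVP in the gas phase. The step ends with a -12.2 kcal/mol reaction energy in free energy (low modes after Grimme, 1 M) between the minima at the two ends of the path at ωB97M-V/def2-TZVP//B3LYP-D3(BJ)/def2-SVP in the gas phase.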